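The bonds to be made and broken are named by their labels in this step: `C=[CH:2][NH:3][C:1](C)(N)[CH2:7]C>>C=[C-:2]/[NH+:3]=[C:1](\C)N.C[CH3:7]`. By its class are meant the steps of two public data sets, computed anew, that share its pattern of bonds formed, broken and changed in order between the same elements. C7-H2 has to be made, and C2-H2 and C1-C7 have to be broken. The reactant is one open-chain molecule, and its nitrogen N3 bears one hydrogen and links two carbons, C2 and C1. C2 is the inner carbon of a vinyl group: it bears H2, is joined to N3 and has a double bond to a terminal methylene carbon. C1 is a saturated carbon with four substituents and no hydrogen: N3, an amino group, a methyl group and an ethyl group. C7 is the methylene carbon of that ethyl group, joined to C1 on one side and to a methyl carbon on the other, with two hydrogens of its own. C2 and C1 share no bond; N3 stands between them. H2 therefore starts on one side of N3, and the ethyl group it has to reach starts on the other. In this step H2 leaves C2 for C7, and C7 parts from C1 in the same step. One molecule becomes two: the ethyl group, with the new C7-H2 bond, leaves as ethane. In the other product, C1-N3 rises to a double bond, and C1 keeps its methyl and amino groups. N3 keeps its hydrogen and carries a formal positive charge. C2, with H2 gone, bears a formal negative charge and keeps its double bond to the terminal methylene carbon. Both barriers are electronic energies in the gas phase, counted from the minimum at the reactant end of the path, on geometries from B3LYP-D3(BJ)/def2-SVP. At B3LYP/def2-SVP this step's barrier is 79.4 kcal/mol, at B3LYP-D3(BJ)/def2-SVP 79.3 kcal/mol: a move by -0.1 kcal/mol. Among the 48 steps of its class computed alike the median move is -0.2 kcal/mol; between -0.7 kcal/mol and +0.2 kcal/mol lie eight of ten: this step lies inside that span. A small median move, -0.2 kcal/mol: what counts on a next step of this class computed alike is the allowance, 0.5 kcal/mol around the barrier at B3LYP/def2-SVP with the median added: it held in eight of ten or more of these steps. For this step the sum is 79.2 kcal/mol and the barrier at B3LYP-D3(BJ)/def2-SVP 79.3 kcal/mol: 0.1 kcal/mol apart, within the allowance; without the median added the miss is 0.1 kcal/mol; this step is itself among the 48 steps counted.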